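`C[C:6](N)=[C:2](C)C.C[C:7](=O)[NH2:4]`

The ring in which the bonds change has four atoms at the saddle point, C7, C6, C2 and N4, and the step around it is drawn as `C[C:6](N)=[C:2](C)C.C[C:7](=O)[NH2:4]>>C[C:7](=O)[C@@:6](C)(N)[C:2](C)(C)[NH2:4]`. Sorted by what happens to the bonds, this step stands with steps that start from two molecules, from a public data set, recomputed at one level, in which likewise a carbon-carbon bond forms, a carbon-nitrogen bond forms, a carbon-nitrogen bond breaks and a carbon-carbon double bond becomes a single bond. The class takes in which changing bonds share an atom and leaves out all else in a structure; in size the members go up to 10 non-hydrogen atoms.

The first molecule, `C[C:2](C)=[C:6](C)N`, is an enamine. Its double bond joins C6 to C2. C6 carries a methyl group and an amino group, and C2 carries two methyl groups. Neither carbon of the double bond bears a hydrogen. The second molecule, `C[C:7]([NH2:4])=O`, is acetamide. Its carbonyl carbon C7 carries a methyl group and the oxygen, and its nitrogen N4 carries two hydrogens.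

Four bonds change in the same step. The new bond C7-C6 joins the carbonyl carbon to the end of the double bond that bears the amino group. The new bond N4-C2 joins the amide nitrogen to the end that bears two methyl groups. C7-N4 breaks, and C6-C2 drops to a single bond. Each of the four atoms C7, C6, C2 and N4 takes part in exactly two of these changes.

The product is an open chain in which the amide is gone. C7 is now a ketone carbon, and the acetyl group it belongs to sits on C6. C6 also bears a methyl group, an amino group and C2, and it is drawn as a stereocentre of defined configuration. C2 bears two methyl groups and N4 as its amino group.

In this class two molecules meet at the saddle point; its barriers here are measured from the separated molecules, at B3LYP-D3(BJ)/def2-SVP, gas phase, on that level's own geometries and harmonic frequencies. A barrier with zero-point energy is the electronic barrier plus the change in the energy that vibrations retain at absolute zero. With zero-point energy the barrier of this step reads 52.1 kcal/mol, in electronic energy 50.4 kcal/mol: they differ by the correction, +1.7 kcal/mol. Counted over 210 of the class's steps, the correction has a median of +1.1 kcal/mol; the middle four fifths reach from +0.3 kcal/mol to +1.9 kcal/mol; the step told here lies inside that range. The rule to carry over: electronic barrier plus 1.1 kcal/mol gives the barrier with zero-point energy, within 0.8 kcal/mol for at least four in five counted steps. Here: 50.4 kcal/mol plus 1.1 kcal/mol makes 51.5 kcal/mol, against 52.1 kcal/mol computed: 0.6 kcal/mol apart, inside the margin.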